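`C/[N:7]=[C:9](\C)[C:6](C)=[CH2:5]`

Both reactions share one skeleton and one event. A chain of four reacting atoms, C5, C6, C9 and N7, runs from a terminal methylene carbon through a methyl-bearing carbon to an imine carbon and its nitrogen, which carries a methyl group. The chain closes on itself: C5-N7 forms, C6-C5 drops to a single bond, C9-C6 rises to a double bond, and C9-N7 drops to a single bond. The drawn product is a ring of four atoms with one double bond inside it. At the saddle point the reacting atoms form a ring of four atoms as well.

The one change lies on C9. In the methyl member, `C/[N:7]=[C:9](\C)[C:6](C)=[CH2:5]>>C[N:7]1[CH2:5][C:6](C)=[C:9]1C`, C9 carries a methyl group; in the amino member, `C/[N:7]=[C:9](\N)[C:6](C)=[CH2:5]>>C[N:7]1[CH2:5][C:6](C)=[C:9]1N`, it carries an amino group. C9 is itself a reacting atom. It is bonded directly to N7, one end of the new bond, and it stands two bonds away from C5, the other end. What does the exchange do to the barrier? Which end of the new bond registers it at the transition state? Where does each step end?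

For what follows, energies are given in electronic energy at ωB97M-V/def2-TZVP//B3LYP-D3(BJ)/def2-SVP in the gas phase, unless something else is named, and a barrier is counted from the minimum at the reactant end of the path. According to the calculation, going from the methyl member to the amino member raises the barrier in electronic energy above the minimum at the reactant end of the path at ωB97M-V/def2-TZVP//B3LYP-D3(BJ)/def2-SVP in the gas phase by 4.3 kcal/mol, from 45.0 kcal/mol to 49.3 kcal/mol.

The next thing to inspect is the transition state of each member, and here the bond orders are of Wiberg's kind, in the IAO basis and the charges are IAO charges, at B3LYP-D3(BJ)/def2-SVP. As to its place along the path, the transition state is central in both members. The varied group stands next to N7. The charge on that atom is the point to ask about now, and the computed structures show that the charge on N7 at the transition state of the amino member, -0.30 e, is more negative than that at the transition state of the methyl member, -0.26 e. The other end of the new bond is C5, which has C6 between itself and the varied carbon. For this atom, the charge on C5 at the transition state of the methyl member, -0.15 e, and that at the transition state of the amino member, -0.14 e, are about the same.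

The end of the step remains. Both products keep the varied group on C9, now a carbon of the ring double bond and still bonded to N7. For the two closed rings, the reaction energy in electronic energy between the minima at the two ends of the path at ωB97M-V/def2-TZVP//B3LYP-D3(BJ)/def2-SVP in the gas phase for the amino member, 19.3 kcal/mol, is higher than that for the methyl member, 11.5 kcal/mol.

Which charge at the transition state goes with the barrier in this pair?

In this pair the lower barrier in electronic energy above the minimum at the reactant end of the path at ωB97M-V/def2-TZVP//B3LYP-D3(BJ)/def2-SVP in the gas phase goes with the less negative charge on N7 at the transition state.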